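What does it cost to carry an aryl ring from oxygen over to sulfur? Start with the drawing: `CS[C:4](=[S:6])[O:9][c:7]1ccc(-c2cccnc2)cc1>>CS[C:4]([S:6][c:7]1ccc(-c2cccnc2)cc1)=[O:9]`. The step drawn here, read from left to right, is a 1,3 shift of an aryl group from oxygen to sulfur in O-aryl thiono compounds.

Read the left side with me. C4 carries a methylthio group, a double bond to S6 and a single bond to O9. O9 is joined to C7, a carbon of the benzene ring, and that ring bears a pyridine ring para to C7. Now the right side: C7 sits on S6, and C4 has its double bond to O9. What has to change? C7-S6 forms and C7-O9 breaks. Around them, O9-C4 rises to a double bond and C4-S6 drops to a single bond. The methylthio group and the pyridine ring take no part in the drawn bond changes.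

That leaves you with two questions. How far has each of the two bonds at C7 come at the transition state? And as S6 reaches C7 and O9 lets go, where does the charge go?

First the terms: by bond order is meant the Wiberg bond order in the IAO basis, by charge the IAO charge, at B3LYP-D3(BJ)/def2-SVP. The optimised saddle point has 2.30 Å for C7-S6 and 1.86 Å for C7-O9 at the transition state. For comparison, the path starts with C7-O9 at 1.39 Å at the reactant end of the path and ends with C7-S6 at 1.78 Å at the product end of the path. At the saddle point you find a C7-S6 bond order of 0.53 at the transition state and a C7-O9 bond order of 0.43. How far is that along the way? C7-S6 has covered 52% of the way to its product bond order. C7-O9 has covered 55% of the way to its product bond order. Which of the two has come further? At the transition state, C7-O9 and C7-S6 are about equally far along. And where does that place the saddle point? The transition state is central. What shape does the path take? The path has a single stage. What about the two bonds at C4? The same structure has an O9-C4 bond order of 1.42 at the transition state and a C4-S6 bond order of 1.32.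

Now the charge, each atom against its own start. For O9, compare a charge of -0.29 e on O9 at the reactant end of the path with a charge of -0.37 e on O9 at the transition state. For S6, compare a charge of -0.15 e on S6 at the reactant end of the path with a charge of -0.04 e on S6 at the transition state. The migrating carbon shows a charge of 0.20 e on C7 at the reactant end of the path and a charge of 0.16 e on C7 at the transition state.

Back to the opening question, then. For the height of the step, energies are given in electronic energy at B3LYP-D3(BJ)/def2-TZVP//B3LYP-D3(BJ)/def2-SVP in the gas phase and a barrier is counted from the reactant at its lowest located minimum, unless something else is named. The calculation gives a 37.7 kcal/mol barrier at B3LYP-D3(BJ)/def2-TZVP//B3LYP-D3(BJ)/def2-SVP in the gas phase, in electronic energy, above the reactant at its lowest located minimum. And where does the step end? It closes with a reaction energy of -16.0 kcal/mol at B3LYP-D3(BJ)/def2-TZVP//B3LYP-D3(BJ)/def2-SVP in the gas phase, in electronic energy, between the reactant and the product, each at its lowest located minimum.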